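Start with the groups on and next to the reacting atoms, straight from the drawing: `CN(C)c1cc[c:3]([N+:4]#[C-:2])cc1>>CN(C)c1cc[c:3]([C:2]#[N:4])cc1`. As drawn, from left to right, this step is a rearrangement of an isocyanide to a nitrile.

Left side: one benzene ring of six carbons with two substituents, para to each other. C3 is the ring carbon that carries the isocyano group. The ring carbon para to C3 carries a dimethylamino group, a nitrogen with two methyl groups on it. The two ring carbons flanking C3 each bear one hydrogen, and the two ring carbons beyond them each bear one hydrogen as well. C3 itself bears no hydrogen: its three neighbours are those two ring carbons and N4.

Now the isocyano group. N4 is the atom attached to the ring, and it carries a formal plus charge. C2 is the terminal atom, it carries a formal minus charge, and its one neighbour is N4, through a triple bond. The molecule is neutral overall, with its two formal charges on adjacent atoms. The dimethylamino nitrogen carries no formal charge.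

What has to change? There is one molecule on each side of the arrow, with the same atoms in both, so this is a change of connectivity within a single molecule. Two bonds change, and both are at C3: C3-N4 breaks and C3-C2 forms. The triple bond between C2 and N4 is drawn on both sides.

New in the product is a cyano group on the ring: C3 now bears C2, C2 stands between C3 and N4, N4 is the terminal atom, and both formal charges are gone. The dimethylamino group and the other five ring carbons are drawn the same on both sides of the arrow.

B3LYP-D3(BJ)/def2-SVP for energies, geometries and harmonic frequencies alike, an ideal gas at 298.15 K and 1 atm; in this class one molecule passes through the saddle point, and barriers count from the reactant at its lowest located minimum. From electronic to Gibbs free energy a barrier adds three changes: zero-point energy, thermal enthalpy, and entropy times minus the temperature. In electronic energy 41.1 kcal/mol, in free energy 39.4 kcal/mol: this reaction's correction comes to -1.7 kcal/mol. Four in five of 192 counted reactions of the class show a correction from -1.9 kcal/mol to -1.3 kcal/mol, median -1.5 kcal/mol; here it lies inside that range. Among these reactions a correction of -1.5 kcal/mol brought the electronic barrier to the one in free energy, within a margin of 0.4 kcal/mol, in at least four cases in five. What the median correction gives here, 39.6 kcal/mol, misses the computed 39.4 kcal/mol by 0.2 kcal/mol: inside the margin.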